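The forecaster had a drawing and no number: no energy, no length, no bond order from any calculation. The drawing is `COc1ccccc1[C:3](=[O:7])[Si:5](C)(C)C>>COc1ccccc1[C:3][O:7][Si:5](C)(C)C`. As drawn, from left to right, this step is a 1,2-shift of silicon from carbon to oxygen in an acylsilane. Read it atom by atom. On the left, C3 carries the benzene ring with its ortho methoxy group, a double bond to O7 and the trimethylsilyl group through Si5. On the right, Si5 stands on O7, and C3 is left bonded to the ring and to O7 alone. So Si5-O7 forms, Si5-C3 breaks and C3-O7 drops to a single bond. That much anyone can read off; the rest has to be reasoned, and a sceptic asks what each part rests on.

What does the far end of this step cost? The forecaster reasoned that a carbene at C3 would lie above the closed-shell carbonyl compound, even with help from O7 and the ring. It concluded that the step would be uphill and that the barrier must exceed that climb. The forecaster judged that the donor substituents would trim the barrier slightly. How should the saddle point look? The forecaster argued that a large electropositive silicon would accept a bridging arrangement. It reasoned that an uphill step should give a transition state resembling the product. It pictured silicon bridging C3 and O7. The forecaster concluded that this transition state would be late. It guessed a figure for the barrier and for each silicon distance.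

Energies come next, and they need a convention. The level is ωB97M-V/def2-TZVP//B3LYP-D3(BJ)/def2-SVP in the gas phase and the energies are given in electronic energy, unless something else is named; a barrier is counted from the minimum at the reactant end of the path. How far apart do the two ends of the path lie? The calculation places between them a reaction energy of 24.6 kcal/mol in electronic energy between the minima at the two ends of the path at ωB97M-V/def2-TZVP//B3LYP-D3(BJ)/def2-SVP in the gas phase. What does a surrounding medium do to the climb? Going from the gas phase to the SMD (solvation model based on density) continuum model of acetonitrile at B3LYP-D3(BJ)/def2-SVP, in electronic energy, raises the barrier, counted from the reactant at its lowest located minimum, by 2.0 kcal/mol. Going from the gas phase to the SMD (solvation model based on density) continuum model of toluene at B3LYP-D3(BJ)/def2-SVP, in electronic energy, moves the barrier, counted from the reactant at its lowest located minimum, by 0.9 kcal/mol, which counts as about the same. And the barrier itself, how high is it? On the geometries optimised at B3LYP-D3(BJ)/def2-SVP, the saddle point's and those of the minima on both sides, the barrier in electronic energy above the minimum at the reactant end of the path in the gas phase comes to 36.8 kcal/mol at B3LYP-D3(BJ)/def2-SVP, 34.6 kcal/mol at B3LYP-D3(BJ)/6-31G(d), 33.6 kcal/mol at M06-2X/6-31G(d), 32.8 kcal/mol at ωB97X-D/def2-TZVP and 31.1 kcal/mol at ωB97M-V/def2-TZVP. The blind forecast of 31.0 kcal/mol for the barrier in electronic energy above the minimum at the reactant end of the path at ωB97M-V/def2-TZVP//B3LYP-D3(BJ)/def2-SVP in the gas phase came out 0.1 kcal/mol too low, which counts as a hit.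

Geometry is the next thing to ask about. How long is the bond that has to break? The reactant starts with Si5-C3 measuring 1.95 Å at the reactant end of the path. The saddle point has Si5-C3 measuring 2.00 Å at the transition state. The forecast of 2.30 Å for Si5-C3 came out 0.30 Å too long. And the contact that silicon makes on the other side? The optimised structure has Si5-O7 measuring 1.89 Å. The forecast of 1.95 Å for Si5-O7 came out 0.06 Å too long, which counts as a hit. The path closes on Si5-O7 measuring 1.74 Å at the product end of the path.

What remains is the electronic side of the saddle point, and then its look. Bond orders are Wiberg bond orders in the IAO basis and charges are IAO charges, at B3LYP-D3(BJ)/def2-SVP. Where does the charge go? For silicon the calculation has Si5 with a charge of 1.05 e at the reactant end of the path, against Si5 with a charge of 1.22 e at the transition state. On the carbon the pair is C3 with a charge of 0.11 e at the reactant end of the path and C3 with a charge of 0.00 e at the transition state. The oxygen gives O7 with a charge of -0.41 e at the reactant end of the path and O7 with a charge of -0.48 e at the transition state.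

Distances and charges still leave a question open: how far has each bond come? The saddle point carries Si5-O7 with a bond order of 0.38, Si5-C3 with a bond order of 0.55 and C3-O7 with a bond order of 1.53. Si5-O7 has covered 53% of the way to its product bond order, and Si5-C3 has covered 35% of the way to its product bond order. Si5-O7 is further along than Si5-C3 at the transition state. On average the two forming and breaking bonds stand at 44% of their change in bond order at the transition state. The blind forecast that the transition state would be late does not hold: this is a central transition state.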